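What did the forecaster have in hand? Only the drawn structures, the list of bonds that change, the method and the question. No energy, no length, no frequency. I start where it started.

The reactant is `O=CNCCO`, with labels `O=[CH:5][NH:4][CH2:1][CH2:8][OH:2]`. I read along the chain. A formyl carbon C5 sits on the nitrogen N4. N4 carries the methylene C1. C1 is joined to the methylene C8. C8 carries the hydroxyl oxygen O2, and O2 holds H2. The products are `[CH2:1]=[NH:4]` and two molecules of `C=O`. I count what must happen. C5-H2 forms. O2-H2 breaks. C8-C1 breaks. N4-C5 breaks. The reacting atoms H2, O2, C8, C1, N4 and C5 close a ring of six atoms at the transition state.

Now the forecast. The forecaster reasoned that the groups would give the fragmentation no help. It reasoned that cutting the amide carbon-nitrogen link would cost the delocalization of the nitrogen lone pair into the carbonyl. It thought that a carbon already part of a carbonyl should be a poor destination for the hydrogen. It expected the cleavage of an unactivated carbon-carbon link to be expensive as well. From these costs the forecaster guessed its barrier. For the geometry, the forecaster assumed that hydrogen transfers of this type would sit near their midpoint, and it guessed the distance from the hydrogen to the formyl carbon on that assumption. The carbon-carbon link was expected to be stretched but still partly intact. The forecaster judged that bond making and bond breaking would be roughly balanced, so it guessed a central transition state.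

I turn to the calculation, geometry first. The saddle point has C5-H2 at 1.27 Å and O2-H2 at 1.42 Å and C8-C1 at 2.45 Å and N4-C5 at 1.48 Å at the transition state. For reference, the calculation gives C8-C1 measuring 1.54 Å at the reactant end of the path and O2-H2 measuring 0.98 Å. The saddle point carries a single imaginary frequency of 957i cm-1. What moves in that mode? O2-H2 makes up 63% of the stretching of the four forming and breaking bonds in the imaginary mode, and C5-H2 makes up 33% of the stretching of the four forming and breaking bonds in the imaginary mode.

How far has each bond gone? A convention is needed here: by bond order is meant the Wiberg bond order in the IAO basis, by charge the IAO charge, at B3LYP-D3(BJ)/def2-SVP. Then C8-C1 stands at 75% of its change in bond order at the transition state, and N4-C5 stands at 33% of its change in bond order. For the hydrogen, O2-H2 stands at 65% of its change in bond order, and C5-H2 stands at 58% of its change in bond order. Over the set, the four forming and breaking bonds have made 58% of their change in bond order on average. On the sequence, along the path O2-H2 and C5-H2 change together, and along the path N4-C5 lags behind C8-C1. The path has a single stage.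

Now I need energies, and a convention for them: the level is M06-2X/def2-TZVP//B3LYP-D3(BJ)/def2-SVP in the gas phase and the energies are given in electronic energy, unless something else is named; a barrier is counted from the minimum at the reactant end of the path. The calculation gives a barrier of 94.4 kcal/mol in electronic energy above the minimum at the reactant end of the path at M06-2X/def2-TZVP//B3LYP-D3(BJ)/def2-SVP in the gas phase. For the whole step it gives a reaction energy of 59.7 kcal/mol in electronic energy between the minima at the two ends of the path at M06-2X/def2-TZVP//B3LYP-D3(BJ)/def2-SVP in the gas phase.

I go through the guesses one by one. On the climb: the blind forecast of 55.0 kcal/mol for the barrier in electronic energy above the minimum at the reactant end of the path at M06-2X/def2-TZVP//B3LYP-D3(BJ)/def2-SVP in the gas phase came out 39.4 kcal/mol too low. On the hydrogen's new bond: the blind forecast of 1.40 Å for C5-H2 at the transition state came out 0.13 Å too long, which counts as a hit. On the carbon-carbon link: the forecast of 2.05 Å for C8-C1 came out 0.40 Å too short. On the look of the saddle point: the blind forecast that the transition state would be central holds: this is a central transition state.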